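A methyl group has to change hands. The forecaster thought of that at once on seeing the two structures, and it pictured an internal displacement. I will retell its reasoning, then check it.

I begin with what is drawn. The reactant is `[H]/[O+]=C(\[C-:6]=[NH2+])[N:4]([CH2-:5])[CH3:9]`. The product is `N/[C:6](=C(\O)[N:4]=[CH2:5])[CH3:9]`. The methyl carbon C9 sits on N4 in the reactant and on C6 in the product. C9-N4 breaks. C9-C6 forms. C5-N4 rises to a double bond, as does the bond from C6 to the carbon that bears the oxygen, while the C=O bond and the double bond from C6 to its nitrogen drop to single bonds. The reactant is drawn with four formal charges, the product with none. One carbon stands between N4 and C6, so the reacting atoms form a ring of four.

Now the forecast. The forecaster reasoned that the lone pair on C5 would push toward N4 and expel the methyl group. It thought that the carbanion at C6 would accept it. The forecaster expected a real barrier, because the methyl carbon would have to take up a partly planar, five-coordinate-like shape inside a small ring. It reasoned that the high energy of the reactant and the discharge of its charges should bring the barrier below that of a neutral shift of the same kind. For the geometry, the forecaster pictured the methyl group roughly in the middle between nitrogen and carbon. It expected the breaking bond to be stretched beyond its normal length and the forming bond to be still long. It guessed that the forming distance would be a little longer than the breaking one. The forecaster argued that the much more stable product should keep the transition state from being late, and it thought the ring would keep it from being very early. Its guess was a central transition state.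

Now the saddle point itself. I look at the geometry, and the calculation gives lengths of 2.39 Å for C9-C6 and 2.06 Å for C9-N4 at the transition state. Next I ask about bonding, with one convention: by bond order is meant the Wiberg bond order in the IAO basis, by charge the IAO charge, at B3LYP-D3(BJ)/def2-SVP on the data set's geometries. The calculation gives a bond order of 0.35 for C9-C6 at the transition state and a bond order of 0.41 for C9-N4. The methylene side shows a bond order of 1.68 for C5-N4. On how far each has come: C9-C6 has made 32% of its change in bond order, and C9-N4 has made 58% of its change in bond order. For the pair, the two forming and breaking bonds have made 45% of their change in bond order on average.

Now I need energies. The convention is this: what follows is electronic energy at B3LYP-D3/TZVP in the gas phase wherever nothing else is named, with each barrier counted from the reactant as the data set optimised it on its own. The energies are the RGD1 data set's own, at B3LYP-D3/TZVP; the set assigned the saddle point to this reaction with a trained classifier and reports no path followed from it at a DFT level; bond orders and charges are ours, at B3LYP-D3(BJ)/def2-SVP on the data set's geometries. The calculation gives a 43.0 kcal/mol barrier in electronic energy at B3LYP-D3/TZVP in the gas phase (above the reactant as the data set optimised it on its own). Between the two sides it gives a reaction energy of -55.3 kcal/mol in electronic energy at B3LYP-D3/TZVP in the gas phase (between the molecules of the two sides, each as the data set optimised it on its own). For the way back it gives a reverse barrier of 98.3 kcal/mol in electronic energy at B3LYP-D3/TZVP in the gas phase (above the product as the data set optimised it on its own).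

I go through the guesses one by one. On the look of the transition state: the blind forecast that the transition state would be central holds: the saddle point is central. On the forming bond: the blind forecast of 2.15 Å for C9-C6 at the transition state came out 0.24 Å too short. On the breaking bond: the forecast of 1.90 Å for C9-N4 came out 0.16 Å too short. On the height: the blind forecast of 28.0 kcal/mol for the barrier in electronic energy at B3LYP-D3/TZVP in the gas phase (above the reactant as the data set optimised it on its own) came out 15.0 kcal/mol too low.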